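Student: Which bonds change in this step, and how high is its barrier?

Tutor: Take the drawing: `CC(C)O[C:1]1=[CH:11][C@H:9]2[CH2:2][CH2:10][C@@H:7]1[C:6](C#N)=[C:8]2C#N>>CC(C)O[c:1]1[cH:11][cH:9][c:8](C#N)[c:6](C#N)[cH:7]1.[CH2:2]=[CH2:10]`. The two bonds that break start at C7 and C9, and each of these carbons carries one hydrogen. Beside C7 stand C1, which bears the isopropoxy group through its oxygen, and C6, which bears a cyano group. Beside C9 stand C11, which bears one hydrogen, and C8, which bears the second cyano group. The other ends of the breaking bonds are C10 and C2, two methylene carbons.

As drawn, from left to right, this step is a retro-Diels-Alder loss of an alkene from a bicyclooctadiene to an arene.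

The reactant is a bicycle with C7 and C9 as its bridgeheads, linked by three two-carbon bridges: C1 with C11, C6 with C8, and C10 with C2. Two molecules come out of it: an arene, whose six-membered ring runs C1, C11, C9, C8, C6, C7, and ethene, made of C2 and C10 with their hydrogens. C9-C2 breaks, and C7-C10 breaks in the same step. C10-C2 rises to a double bond. C9-C11, C9-C8, C1-C7 and C7-C6, drawn single in the reactant, gain double-bond character in the arene. C11-C1 and C6-C8 are drawn double in the reactant and stand as arene ring bonds in the product.

Each barrier stands above the reactant at its lowest located minimum; every barrier here is an electronic energy at B3LYP-D3(BJ)/def2-SVP; nothing was optimised in a solvent model: the gas-phase geometries are kept, and the energy in such a model is computed on them as they are. The barrier of this step is 31.5 kcal/mol in the gas phase, 29.9 kcal/mol in a conductor-like polarizable continuum model of acetonitrile: the change of medium shifts the barrier by -1.6 kcal/mol. Across the 158 steps counted in this class, the shifts centre on a median of -0.7 kcal/mol, with eight of ten inside -1.2 kcal/mol to -0.1 kcal/mol; this step is one of the counted; it lies below that span. As for a further step of this class, the estimate of the barrier in the conductor-like model of acetonitrile is the value in the gas phase less 0.7 kcal/mol, in most cases within 0.6 kcal/mol, the span's greatest distance from the median; the margin speaks of the shift alone and leaves open whether the continuum model is right; with 0.6 kcal/mol of margin on 0.7 kcal/mol, eight cases of ten share the sign of the shift, while its size runs from -1.2 kcal/mol to -0.1 kcal/mol. Worked through for this step, 31.5 kcal/mol less 0.7 kcal/mol equals 30.8 kcal/mol, while the conductor-like model of acetonitrile gives 29.9 kcal/mol, a distance of 0.9 kcal/mol, outside the margin; had nothing been taken off, 1.6 kcal/mol would lie between the two.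

How often such an estimate holds was counted on some computed cases of the class; for further cases it may hold less often.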